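`[BH3-:6][NH3+:8].COC[C:5](c1ccc(C#N)cc1)=[O:7]`

C5 is a ketone carbon. It carries O7 through a double bond, and its two other neighbours are a benzene ring with a cyano group at the opposite ring position and a methylene group that bears a methoxy group. As drawn, neither C5 nor O7 has a hydrogen. On the other partner, B6 and N8 are joined by a single bond, with a formal negative charge on boron and a formal positive charge on nitrogen. B6 holds three hydrogens, one of them named H6, and N8 holds three hydrogens, one of them named H8.

The reaction as drawn is `[BH3-:6][NH3+:8].COC[C:5](c1ccc(C#N)cc1)=[O:7]>>[BH2:6][NH2:8].COC[C@H:5](c1ccc(C#N)cc1)[OH:7]`.

As drawn, from left to right, this step is a transfer of two hydrogens from an amine borane to a carbonyl group.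

Four bonds form or break in that drawing. H8-O7 and H6-C5 form, while H8-N8 and B6-H6 break. C5-O7 drops to a single bond, and C5 becomes a stereocentre that bears the former H6. B6 and N8 each give up one hydrogen.

What the structures leave open is the path itself, and for that a calculation is needed. The level is B3LYP-D3(BJ)/def2-SVP in the gas phase and the energies are given in electronic energy, unless something else is named; a barrier is counted from the complex of the two partners. Bond orders are Wiberg bond orders in the IAO basis.

How long are H8-O7, H6-C5, H8-N8 and B6-H6 on the reactant side of the path? At 1% of the stretch of the path in which the bonds change the electronic energy at B3LYP-D3(BJ)/def2-SVP in the gas phase is 6.7 kcal/mol above the complex of the two partners, with H8-O7 at 1.71 Å (bond order 0.09), H6-C5 at 2.03 Å (0.06), H8-N8 at 1.04 Å (0.81), B6-H6 at 1.23 Å (0.89).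

Where does the transition state lie? The transition state comes at 38% of the stretch of the path in which the bonds change.

How high does it stand above the complex of the two partners? The path has a barrier in electronic energy above the complex of the two partners at B3LYP-D3(BJ)/def2-SVP in the gas phase that comes to 11.4 kcal/mol. Beside it stands a barrier in electronic energy above the complex of the two partners at ωB97M-V/def2-TZVP//B3LYP-D3(BJ)/def2-SVP in the gas phase that comes to 14.5 kcal/mol.

How far have the bonds changed at that point? The four forming and breaking bonds have made 35% of their change in bond order at the transition state, on average: by that measure (under 40% early, over 60% late) it is early; where it lies on the way, in per cent of the stretch, is another measure.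

Which has come further there, H6-C5 or H8-O7? At the transition state, H6-C5 is further along than H8-O7.

Do H8-O7 and H8-N8, the two bonds at H8, change together or one after the other? Along the path H8-O7 and H8-N8 change together. The path has a single stage.

How long are the same four bonds toward the far end of the stretch? At 97% of the stretch of the path in which the bonds change the electronic energy at B3LYP-D3(BJ)/def2-SVP in the gas phase is 8.7 kcal/mol below the complex of the two partners, with H8-O7 at 0.98 Å (bond order 0.80), H6-C5 at 1.11 Å (0.85), H8-N8 at 1.95 Å (0.08), B6-H6 at 1.89 Å (0.07).

The point at 97% of that stretch is not the path's end: its energy stands 6.4 kcal/mol above the minimum at the product end of the path. The calculation gives a reaction energy of -15.1 kcal/mol in electronic energy between the minima at the two ends of the path at B3LYP-D3(BJ)/def2-SVP in the gas phase.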